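What separates the chair path from the boat path for this diene, and how high is each barrier?

Good question; we will take it one step at a time, starting from the drawing, `C/[CH:3]=[CH:1]/[CH2:4][CH2:8]/[CH:7]=[CH:2]/c1ccc(Cl)cc1`. C3 carries a methyl group and C2 carries a para-chlorophenyl ring. Each of these two atoms is the outer end of a double bond: C3 is doubly bonded to C1, and C2 to C7. Both double bonds are drawn trans. C1 is joined to the methylene C4, C7 is joined to the methylene C8, and C4-C8 is the single bond in the middle of the chain.

The reaction as drawn is `C/[CH:3]=[CH:1]/[CH2:4][CH2:8]/[CH:7]=[CH:2]/c1ccc(Cl)cc1>>C[C@@H:3]([CH:1]=[CH2:4])[C@@H:2](c1ccc(Cl)cc1)[CH:7]=[CH2:8]`. C3-C2 forms and C4-C8 breaks. In the same step C1-C4 and C8-C7 rise to double bonds, and C3-C1 and C7-C2 drop to single bonds. Both paths make and break these same bonds. What differs is the shape of the ring of six reacting atoms at the transition state: roughly as in the chair form of cyclohexane on the chair path, and roughly as in its boat form on the boat path. The chair path ends at `[CH2:8]=[CH:7][C@H:2](c1ccc(Cl)cc1)[C@@H:3](C)[CH:1]=[CH2:4]` and the boat path at `[CH2:4]=[CH:1][C@H:3](C)[C@@H:2]([CH:7]=[CH2:8])c1ccc(Cl)cc1`, two products that differ in the relative configuration of C3 and C2.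

Here is what one would expect from the structures alone. The forecaster reasoned that the boat would force the hydrogens on C1 and C7 to eclipse, but it mistook the site: those two carbons face each other across the ring, and the boat's eclipsing is along C3-C2 and C4-C8. The forecaster thought that the chair would stagger the partial bonds that form and break. The methyl and aryl groups should sit pseudoequatorial in the chair, and they should add no penalty there. The forecaster judged that the para-chlorophenyl group and the methyl group would lower both barriers roughly equally. The forecaster expected that the chair path would have the lower barrier, and it expected a gap of the size usual for a simple open-chain rearrangement.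

Energies are given in electronic energy at ωB97M-V/def2-TZVP//B3LYP-D3(BJ)/def2-SVP in the gas phase and a barrier is counted from the reactant at its lowest located minimum, unless something else is named. The barriers come first. The blind forecast that the chair path would have the lower barrier holds: the barrier in electronic energy above the reactant at its lowest located minimum at ωB97M-V/def2-TZVP//B3LYP-D3(BJ)/def2-SVP in the gas phase on the chair path, 39.3 kcal/mol, is lower than that on the boat path, 47.5 kcal/mol. Then the size of the gap: the blind forecast of 6.0 kcal/mol for the gap by which the chair path would lie below the other, both barriers taken in electronic energy above the reactant at its lowest located minimum at ωB97M-V/def2-TZVP//B3LYP-D3(BJ)/def2-SVP in the gas phase, came out 2.2 kcal/mol too small. In the calculation, the barrier in electronic energy above the reactant at its lowest located minimum at ωB97M-V/def2-TZVP//B3LYP-D3(BJ)/def2-SVP in the gas phase of the chair path lies 8.2 kcal/mol below that of the boat path, and the chair path is favoured over the boat path, of the paths computed. The calculation also has a second pair of barriers, and there the barrier in electronic energy above the reactant at its lowest located minimum at B3LYP-D3(BJ)/def2-SVP in the gas phase on the boat path, 39.5 kcal/mol, is higher than that on the chair path, 33.9 kcal/mol.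

And the two products? The reaction energy in electronic energy between the reactant and the product, each at its lowest located minimum at ωB97M-V/def2-TZVP//B3LYP-D3(BJ)/def2-SVP in the gas phase on the boat path, 5.0 kcal/mol, and that on the chair path, 5.1 kcal/mol, are about the same.

Now to the two transition states, taking C3-C2 and C4-C8 in turn. In the optimised structures, C3-C2 at the chair transition state, 2.17 Å, is shorter than that bond at the boat transition state, 2.34 Å, and C4-C8 at the chair transition state, 2.26 Å, is shorter than that bond at the boat transition state, 2.43 Å. A distance is one way to see how far a bond has come, and bond order is another. By bond order is meant the Wiberg bond order in the IAO basis, at B3LYP-D3(BJ)/def2-SVP. For the forming bond, the share of its change in bond order that C3-C2 has made at the chair transition state, 45%, is larger than that at the boat transition state, 36%. For the breaking bond, the share of its change in bond order that C4-C8 has made at the boat transition state, 73%, is larger than that at the chair transition state, 65%. Within the boat path, C4-C8 is further along than C3-C2 at the boat transition state. As for the position on the path, the transition state is central in both paths.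

Does the barrier go along with the C3-C2 distance at the transition state?

In this pair the lower barrier in electronic energy above the reactant at its lowest located minimum at ωB97M-V/def2-TZVP//B3LYP-D3(BJ)/def2-SVP in the gas phase goes with the shorter C3-C2 distance at the transition state.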